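A: Take the groups next to the metal first, in this step: `[Rh+2:6]<-1<-2<-3<-4([O:3]C(C)=[O:1])(<-[n:2]5c(c6c(ccc(Br)c6)n(c5-c5cccc[cH:5]5)C(C)C)=O)<-[cH]5[cH]1[cH]2[cH-]3[cH]45>>[Rh+2:6]<-1<-2<-3<-45(<-[n:2]6c(-c7[c:5]5cccc7)n(C(C)C)c5ccc(Br)cc5c6=O)(<-[cH]5[cH]1[cH]4[cH]3[cH-]25)<-[O:3]=C([OH:1])C`

B: The ligands on Rh6 at the start include cyclopentadienyl and acetate. Nitrogen N2 of the fused ring system sits on Rh6 as well, and the phenyl ring on the carbon beside N2 carries C5 with its hydrogen H5. An isopropyl group sits on the other ring nitrogen, and bromine on the benzene ring.

A: What kind of step is this?

B: The drawing shows a metalation of an aromatic carbon by rhodium, with the proton passed to a bound carboxylate.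

A: Which atoms take part?

B: As drawn, Rh6-C5 and H5-O1 form, and C5-H5 breaks. Acetate reaches H5 through O1 while O3 stays on Rh6.

A: Where do the numbers come from?

B: A neural network potential named OrbMol v2 yielded coordinates and energies.

A: Does C5 already sit by the metal before anything moves?

B: Though it is not drawn, at the start C5 is in contact with Rh6.

A: What happened to the acetate before this point?

B: Opening the carboxylate chelate comes before this step and is not in the barrier.

A: What is the total charge of the model?

B: The whole is a cation with one charge, treated without a counterion.

A: Now the shape. Follow the new metal bond and the bond that breaks.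

B: Rh6-C5 moves from 2.56 Å through 2.22 Å at the top of the barrier to 2.03 Å. C5-H5 is 1.08 Å in the starting form and 1.30 Å at the top of the barrier.

A: And the hydrogen on its way to oxygen?

B: At the top of the barrier H5-O1 is 1.36 Å, in the final form 0.98 Å. The angle C5-H5-O1 is 162° at the top of the barrier.

A: What does the oxygen on the metal do?

B: At the top of the barrier Rh6-O3 stands at 2.07 Å; it is 2.03 Å in the starting form and 2.15 Å in the final form.

A: And the ring that forms?

B: The final form holds a five-membered ring of Rh6, C5, the phenyl carbon beside C5, the carbon beside N2, and N2. The angle N2-Rh6-C5 is 77° at the top of the barrier and 78° in the final form. The angle O3-Rh6-C5 is 100° at the top of the barrier.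

A: What stands behind the energies?

B: OrbMol v2 imitates ωB97M-V/def2-TZVPD; a small network taught at that level on similar steps corrected the electronic energies.

A: What is left out of them?

B: Electronic energies hold no zero-point energy, and a hydrogen moves in this step.

A: Then the energies themselves?

B: The scale is gas-phase electronic energy, from the starting minimum. The step passes through a saddle point 10.1 kcal/mol above the start. The barrier belongs to a single starting conformer.

A: And the end point?

B: Counted from the start, the final form is 7.5 kcal/mol lower. That leaves 17.6 kcal/mol for the reverse step.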